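How does an alcohol add across this carbonyl oxide, and how high is the climb on the way?

Good question. Let us take it slowly and begin at the reactant end of the path, with the two partners just as they are drawn. With labels on the reacting atoms, the reaction is `C1C[C:4](=[O+:3][O-:9])C1.CC[OH:1]>>CC[O:1][C:4]1([O:3][OH:9])CCC1`.

Start with the left side. The first molecule holds a ring of four carbon atoms. One of those ring carbons is C4, and it carries a double bond to O3. O3 bears a formal positive charge and is bonded in turn to O9, which bears a formal negative charge. The second molecule is simpler: an ethyl group on O1, with H1 as the other substituent of O1.

Now the right side. The formal charges are gone. C4 is still in its ring and now carries both O1, with the ethyl group, and O3. O3 is bonded to O9, and O9 carries the former H1.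

Setting the two sides against each other gives the list of changes. C4-O1 is a new bond. O9-H1 is a new bond. O1-H1 breaks. C4-O3 drops to a single bond.

As drawn, from left to right, this step is an addition of the O-H bond of a single water or alcohol molecule across a carbonyl oxide, computed in the gas phase.

The drawing leaves the energies open, along with the course of these bonds, so we turn to the calculation. Unless something else is named, an energy here is an electronic energy at B3LYP-D3(BJ)/def2-SVP in the gas phase and a barrier is counted from the complex of the two partners. Bond orders are Wiberg bond orders in the IAO basis.

Keep your eye on three bonds as we walk: C4-O1, O9-H1 and O1-H1. 1% of the way along the stretch of the path in which the bonds change, the electronic energy at B3LYP-D3(BJ)/def2-SVP in the gas phase lies 3.1 kcal/mol above the complex of the two partners; C4-O1 measures 2.33 Å (bond order 0.11), O9-H1 measures 1.71 Å (0.15), O1-H1 measures 1.00 Å (0.73).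

Where does the transition state lie? The transition state comes at 32% of the stretch of the path in which the bonds change.

And how far have the three bonds come by then? The three forming and breaking bonds have made 25% of their change in bond order at the transition state, on average: by that measure (under 40% early, over 60% late) it is early; where it lies on the way, in per cent of the stretch, is another measure.

In the calculation, the climb to that saddle point comes out as a 5.2 kcal/mol barrier at B3LYP-D3(BJ)/def2-SVP in the gas phase, in electronic energy, above the complex of the two partners. Beside it stands a 5.3 kcal/mol barrier at ωB97M-V/def2-TZVP//B3LYP-D3(BJ)/def2-SVP in the gas phase, in electronic energy, above the complex of the two partners.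

Next, think about H1, which starts on O1 in the drawing and ends on O9. Do O9-H1 and O1-H1 change one after the other, or as a pair? Along the path O9-H1 and O1-H1 change together.

Now return to H1 and C4, and look at the same three bonds in the middle of the stretch. 50% of the way along the stretch of the path in which the bonds change, the electronic energy at B3LYP-D3(BJ)/def2-SVP in the gas phase lies 2.9 kcal/mol below the complex of the two partners; C4-O1 measures 1.88 Å (bond order 0.59), O9-H1 measures 1.03 Å (0.65), O1-H1 measures 1.47 Å (0.22).

At 50% of that stretch the path is not yet at its end: the energy there lies 30.6 kcal/mol above the minimum at the product end of the path. The calculation gives a -33.5 kcal/mol reaction energy at B3LYP-D3(BJ)/def2-SVP in the gas phase, in electronic energy, between the minima at the two ends of the path.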